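Take the structures as drawn and look at which groups sit where: `C[C:1](/[CH:7]=[C:8](\C)N)=[C:5](/N)O>>C[C:1]1=[CH:7][C:8](C)(N)[C:5]1(N)O`. On the left you have an open chain of four carbons, C5, C1, C7 and C8. C5 carries an amino group and a hydroxyl group. Its neighbour C1 carries a methyl group. C7 carries a single hydrogen, and C8 carries an amino group and a methyl group. The chain holds two double bonds, C5-C1 and C8-C7, joined through C1-C7.

Now compare the right-hand side. Which bonds have to change? C5-C8 forms, and this new bond closes a four-membered ring of C5, C1, C7 and C8. C5-C1 drops to a single bond, C8-C7 drops to a single bond, and C1-C7 rises to a double bond. No bond breaks. All the groups stay on their carbons, and in the drawn ring C5 and C8 each have four single bonds.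

What would you expect from these structures alone? You would expect the amino and hydroxyl groups to be conjugated into the diene in the reactant. The forecaster reasoned that this conjugation would be lost entirely once C5 and C8 became saturated. The forecaster argued that closures of this class would be costly even for the unsubstituted diene, and that the lost conjugation should raise the cost further. The forecaster concluded that the closure should run strongly uphill. On such a path the transition state should resemble the product, which would make it late. The forecaster pictured the bond formation and the rotation of the substituents as one concerted motion through a single saddle.

Now walk along the path with the calculation. Unless something else is named, an energy here is an electronic energy at B3LYP-D3(BJ)/def2-SVP in the gas phase, and a barrier is counted from the minimum at the reactant end of the path. Bond orders are Wiberg bond orders in the IAO basis. Your eye belongs on the pair of carbons that will be joined, C5 and C8. At 25% of the stretch of the path in which the bonds change the electronic energy at B3LYP-D3(BJ)/def2-SVP in the gas phase is 32.2 kcal/mol above the minimum at the reactant end of the path, with C5-C8 at 2.46 Å (bond order 0.15).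

Keep going to the top. Where is it? The transition state lies at 53% of the stretch of the path in which the bonds change. And how high is it? The climb comes out as a 37.9 kcal/mol barrier in electronic energy above the minimum at the reactant end of the path at B3LYP-D3(BJ)/def2-SVP in the gas phase. Beside it stands a 38.8 kcal/mol barrier in electronic energy above the minimum at the reactant end of the path at ωB97M-V/def2-TZVP//B3LYP-D3(BJ)/def2-SVP in the gas phase. On the height of the climb, the blind forecast of 40.0 kcal/mol for the barrier in electronic energy above the minimum at the reactant end of the path at B3LYP-D3(BJ)/def2-SVP in the gas phase was 2.1 kcal/mol too high.

What about the new bond around the top? C5-C8 is half changed at 58% of the stretch of the path in which the bonds change. As for the place of the saddle on the path, the blind forecast that the transition state would be late does not hold: judged by how far the bond changes have come, the transition state is central.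

Now cross to the far side of the saddle and look at the same pair of carbons once more. At 100% of the stretch of the path in which the bonds change the electronic energy at B3LYP-D3(BJ)/def2-SVP in the gas phase is 21.4 kcal/mol above the minimum at the reactant end of the path, with C5-C8 at 1.67 Å (bond order 0.83). The point at 100% of that stretch is not the path's end: its energy stands 5.9 kcal/mol above the minimum at the product end of the path. The calculation gives a reaction energy of 15.5 kcal/mol in electronic energy between the minima at the two ends of the path at B3LYP-D3(BJ)/def2-SVP in the gas phase.

And how do the bonds move over the whole course? The blind forecast that the path would run in one stage holds: along the path the bonds change in one stage.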